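In `[H]/N=[C:5](\N)[O:7]O.C=[CH:9]C>>[H]/N=[C:5](\N)[C:9](=C)C.O[OH:7]`, C5 carries an imine nitrogen, an amino group and a hydroperoxy group attached through O7, while C9 carries a methyl group, a methylene end joined by its double bond, and the hydrogen H9. The steps classed with this one are steps that start from two molecules, taken from a public data set and computed anew; they share one pattern of bonds with it: a carbon-carbon bond forms, a hydrogen-oxygen bond forms, a carbon-hydrogen bond breaks and a carbon-oxygen bond breaks. Membership goes by the changing bonds and by which of them share an atom, not by what else the molecules bear; the largest member has 10 non-hydrogen atoms.

What are the two molecules? In the peroxide partner C5 is the sole carbon, and the oxygen chain runs from C5 through O7 to a terminal hydroxyl oxygen. The other partner is propene: C9 is its middle carbon, and H9 is the vinylic hydrogen there.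

Which bonds change? Two bonds break: C5-O7 breaks at the peroxide partner, and C9-H9 breaks at propene. Two bonds form between the partners: C9-C5 forms, and H9-O7 forms. At the saddle point C5, O7, H9 and C9 form a ring of four atoms.

What is new in the products? The new bond C9-C5 joins the two molecules into an amidine, in which C5 now bears C9 beside its two nitrogens, and C9 is an alkene carbon that bears C5 in place of hydrogen. O7 now bears the former H9, and the oxygen chain departs as hydrogen peroxide.

On geometries from B3LYP-D3(BJ)/def2-SVP throughout: electronic energies in the gas phase, with barriers from the separated molecules. This step's barrier reads 85.1 kcal/mol at M06-2X/def2-TZVP and 84.3 kcal/mol at ωB97M-V/def2-TZVP, a move by -0.8 kcal/mol. Among the 72 steps of its class computed alike the median move is -0.8 kcal/mol; between -1.4 kcal/mol and -0.3 kcal/mol lie eight of ten: this step lies inside that span. For a next step of this class computed alike, add the class's median to its barrier at M06-2X/def2-TZVP and allow 0.6 kcal/mol either way for the barrier at ωB97M-V/def2-TZVP: it held in eight of ten or more of these steps. If nothing is added, this step's barrier at M06-2X/def2-TZVP is 0.8 kcal/mol off the one at ωB97M-V/def2-TZVP; the class's median added gives a sum of 84.3 kcal/mol, 0.0 kcal/mol away: within the allowance. The 72 steps counted include this step.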